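The forecaster could see the two drawn structures, the list of bonds that change, and the method that was to be used. It could see no energy, no length and no geometry from the calculation.

The drawings themselves are quickly read. The starting material is `C=C[CH2:8][C:7](=[C:1]=N)[NH2:4]`. C7 carries the amino nitrogen N4 and the allyl methylene C8, and it is doubly bonded to C1, the middle carbon of a cumulated carbon-carbon-nitrogen unit. The product is `[H]/N=[C:1](/[C-:7]=[NH2+:4])[CH2:8]C=C`. The allyl group has moved over by one atom: C8-C7 breaks and C8-C1 forms. In the product drawing C7 bears a formal negative charge and N4 a formal positive one. C8, C7 and C1 are the three reacting atoms, so the migrating carbon has to pass through a ring of three atoms.

From that the forecaster reasoned as follows. The electron pair that held C8 to C7 should stay behind on C7, and the forecaster thought that only the neighbouring amino group would steady it. A product with separated charges should be costly with no surroundings to hold the charges apart. The forecaster concluded that the step would run strongly uphill, and that the transition state would sit late and look like the charge-separated product. It reasoned that C7 would be a poor place to leave a pair of electrons, so the old bond to C8 would have to stretch a good deal. The new bond to C1 was expected to be well on its way by then as compensation, so the forming bond should be the shorter of the two at the saddle point. The amino lone pair was thought to be what would make the shift feasible at all, and the forecaster judged that the vinyl end of the allyl group would help only weakly. The forecaster held that these points would add up to a high barrier.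

Now to the geometry of the calculated path. The path has a single stage. The old bond starts with C8-C7 at 1.52 Å at the reactant end of the path, and the new one ends with C8-C1 at 1.52 Å at the product end of the path. In between, the calculation gives lengths of 2.03 Å for C8-C1 and 2.11 Å for C8-C7 at the transition state.

How far each bond has gone needs a convention: charges are IAO charges and bond orders are Wiberg bond orders in the IAO basis, at B3LYP-D3(BJ)/def2-SVP. The calculation finds a C8-C1 bond order of 0.38 at the transition state and a C8-C7 bond order of 0.34. Counted as progress, C8-C1 has covered 38% of the way to its product bond order, while C8-C7 has covered 65% of the way to its product bond order. Over both bonds, the two forming and breaking bonds have made 52% of their change in bond order on average. The two bonds that stay in place also respond, with a C7-N4 bond order of 1.36 and a C7-C1 bond order of 1.55. The charge on the carbon that is left behind is given as -0.03 e on C7 at the reactant end of the path and -0.10 e on C7 at the transition state.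

Then the energies, with one remark on how they are counted: unless something else is named, an energy here is an electronic energy at ωB97M-V/def2-TZVP on geometries from B3LYP-D3(BJ)/def2-SVP in the gas phase, and a barrier is counted from the minimum at the reactant end of the path. The calculation gives a 52.5 kcal/mol barrier in electronic energy above the minimum at the reactant end of the path at ωB97M-V/def2-TZVP//B3LYP-D3(BJ)/def2-SVP in the gas phase. For the step as a whole it gives a reaction energy of 15.2 kcal/mol in electronic energy between the minima at the two ends of the path at ωB97M-V/def2-TZVP//B3LYP-D3(BJ)/def2-SVP in the gas phase. A look at the other methods belongs here: on this one geometry the barrier in electronic energy above the minimum at the reactant end of the path in the gas phase comes to 48.9 kcal/mol at B3LYP-D3(BJ)/def2-SVP, 51.9 kcal/mol at M06-2X/def2-TZVP and 52.5 kcal/mol at ωB97M-V/def2-TZVP.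

That leaves the four guesses, taken one at a time. On the new bond, the blind forecast of 1.88 Å for C8-C1 at the transition state came out 0.15 Å too short, which counts as a hit. On the old bond, the forecast of 1.98 Å for C8-C7 came out 0.13 Å too short, which counts as a hit. On the place of the saddle point along the path, the blind forecast that the transition state would be late does not hold: the transition state is central. On the height of the climb, the blind forecast of 42.0 kcal/mol for the barrier in electronic energy above the minimum at the reactant end of the path at ωB97M-V/def2-TZVP//B3LYP-D3(BJ)/def2-SVP in the gas phase came out 10.5 kcal/mol too low.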